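`C[c:5]1[n:3][n:6][cH:7][n:11][n:10]1.CC[C:2]#[C:9]C>>CC[C:2]1=[C:9](C)[C@@:5]2(C)[N:3]=[N:6][C@@H:7]1[N:11]=[N:10]2`

`C[c:5]1[n:3][n:6][cH:7][n:11][n:10]1.CO[C:2]#[C:9]C>>CO[C:2]1=[C:9](C)[C@:5]2(C)[N:3]=[N:6][C@H:7]1[N:11]=[N:10]2`

As drawn, from left to right, either reaction is a Diels-Alder reaction of an azine with an alkyne.

What stays the same in the ethyl member and the methoxy member is the azine, `C[c:5]1[n:3][n:6][cH:7][n:11][n:10]1`, a six-membered ring of four nitrogen atoms and two carbon atoms, with a methyl group on C5 and a hydrogen on C7. C5 and C7 stand opposite each other in this ring, with N3 and N6 on one side and N10 and N11 on the other. The partner in each member is an internal alkyne with a methyl group on C9. Two bonds form in each member, C5-C9 and C7-C2, and the drawing shows no bond breaking. In the ring, C5-N3, C5-N10, N6-C7 and N11-C7 drop to single bonds, N3-N6 and N10-N11 rise to double bonds, and C9-C2 of the alkyne becomes a double bond. One group is changed: C2 carries an ethyl group in the ethyl member, `C[C:9]#[C:2]CC`, and a methoxy group, bound through its oxygen, in the methoxy member, `C[C:9]#[C:2]OC`. This group sits directly on an atom that takes up a new bond. The products, `CC[C:2]1=[C:9](C)[C@:5]2(C)[N:10]=[N:11][C@H:7]1[N:6]=[N:3]2` for the ethyl member and `CO[C:2]1=[C:9](C)[C@:5]2(C)[N:3]=[N:6][C@H:7]1[N:11]=[N:10]2` for the methoxy member, are bicycles with C5 and C7 as bridgeheads, joined by three two-atom bridges: N3-N6, N10-N11 and C9-C2, each a double bond.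

Both members' barriers are counted from the separated molecules; every barrier below is computed at B3LYP-D3(BJ)/def2-SVP in the gas phase; a gap is called only where it is larger than 1.0 kcal/mol; the geometries come from B3LYP-D3(BJ)/def2-SVP for both kinds of energy, the harmonic frequencies from the same level; 298.15 K and 1 atm, ideal gas, are the conditions of the free energies; two freely moving molecules have become one body at the saddle point, which trades translation and rotation for vibration, and the free energy counts this trade where the electronic energy does not.

In electronic energy the calculation gives 14.7 kcal/mol for the ethyl member and 15.0 kcal/mol for the methoxy member: 0.3 kcal/mol apart, and so too close to call.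

The ethyl member's barrier stands at 31.5 kcal/mol and the methoxy member's at 32.6 kcal/mol in free energy; between the two lies a gap of 1.1 kcal/mol, the ethyl member being the lower.

The ethyl member's barrier moves by +16.8 kcal/mol from electronic energy to free energy, the methoxy member's by +17.6 kcal/mol; taken as the methoxy member's barrier less the ethyl member's, the gap is +0.3 kcal/mol in electronic energy and +1.1 kcal/mol in free energy, a move of 0.8 kcal/mol.

Taking the counted pairs of the class together, 150 pairs of 119 reactions, a gap moves by 1.1 kcal/mol in the median where a barrier moves by 13.5 kcal/mol (sizes alone), and by 1.7 kcal/mol or less in eight pairs of ten; the order that is called in electronic energy, in 74 pairs, stands in free energy in 43, is turned round in 1 and is too close to call in 30; the class's count takes in this pair too.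

For a further pair of this class, the gap in free energy is estimated as the gap in electronic energy, plus or minus 1.7 kcal/mol in eight cases of ten; a barrier by itself moves by 13.5 kcal/mol in the median, at least twice as far as a gap (1.1 kcal/mol); how true the harmonic treatment is lies outside these numbers.

Here the gap moves by 0.8 kcal/mol, which is within the allowance of 1.7 kcal/mol; and an order that cannot be called in electronic energy is called in free energy: the lower barrier is the ethyl member's.

How often such an estimate holds was counted on some computed cases of the class; for further cases it may hold less often.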